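How high is the barrier for `[H]/N=[C:1](/[C:5]#[CH:9])[NH2:3]>>[H]/N=[c:1]1\[cH:9][c:5]1[NH2:3]`, and what does the saddle point between the two ends look like?

The forecaster's first thought was that a stabilized open chain would be traded for a small ring. It thought the amino group would donate into the imine carbon, and it expected the alkyne to be conjugated with that unit; all of that should be sacrificed along the path.

Let us take the drawing alongside that thought, slowly, atom by atom. In the reactant, C1 carries the imine nitrogen, the amino nitrogen N3 and the alkyne. C5 and C9 are the two carbons of that alkyne, and C9 is the terminal one with its hydrogen. In the product, C1, C5 and C9 make a three-membered ring, the imine nitrogen stands on C1 and the amino nitrogen N3 stands on C5. The amino group has to end up on C5, and C1 has to end up bonded to C9. Two bonds form, N3-C5 and C1-C9, and one breaks, C1-N3. Keep those three bonds in mind; most of what comes further on belongs to them.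

Now back to the forecaster, who went on from there to a picture of the path. The forecaster pictured N3 passing through a bridged arrangement, partly bonded to both C1 and C5. The alkyne would have to bend sharply for C9 to reach C1. The forecaster reasoned that the bending and the bridging nitrogen would cost a great deal of energy. It expected the product to lie uphill of the reactant as well. The barrier was expected to carry all of that cost. The forecaster expected the breaking bond C1-N3 to be clearly longer than the forming bond N3-C5 at the saddle point. It expected N3-C5 to be fairly advanced there too. The saddle point should resemble the product more than the open reactant; the forecaster judged it late.

Now we can go through the calculation, one item at a time, and begin with the height of the climb. We need one convention for this: energies are given in electronic energy at ωB97M-V/def2-TZVP//B3LYP-D3(BJ)/def2-SVP in the gas phase, unless something else is named, and a barrier is counted from the minimum at the reactant end of the path. With the saddle point and the minima on both sides kept as optimised at B3LYP-D3(BJ)/def2-SVP, the barrier in electronic energy above the minimum at the reactant end of the path in the gas phase comes to 73.9 kcal/mol at B3LYP-D3(BJ)/def2-SVP, 77.8 kcal/mol at M06-2X/def2-TZVP and 76.1 kcal/mol at ωB97M-V/def2-TZVP. The blind forecast of 68.0 kcal/mol for the barrier in electronic energy above the minimum at the reactant end of the path at ωB97M-V/def2-TZVP//B3LYP-D3(BJ)/def2-SVP in the gas phase came out 8.1 kcal/mol too low. The step as a whole carries a reaction energy in electronic energy between the minima at the two ends of the path at ωB97M-V/def2-TZVP//B3LYP-D3(BJ)/def2-SVP in the gas phase that comes to 10.2 kcal/mol.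

Next comes the geometry, bond by bond. The amino nitrogen finishes on its new carbon with N3-C5 measuring 1.33 Å at the product end of the path. The optimised saddle point has N3-C5 measuring 1.56 Å at the transition state. The forecast of 1.75 Å for N3-C5 came out 0.19 Å too long.

Now take the bond that the nitrogen leaves, which starts out as C1-N3 measuring 1.38 Å at the reactant end of the path. The computed saddle point has C1-N3 measuring 1.78 Å at the transition state. The forecast of 1.95 Å for C1-N3 came out 0.17 Å too long.

Then comes the third of the bonds that form or break, with C1-C9 measuring 2.59 Å, set against C1-C9 measuring 1.43 Å at the product end of the path.

Lengths alone leave the look of the saddle point open, so we turn to bonding and need a second convention: by bond order is meant the Wiberg bond order in the IAO basis, by charge the IAO charge, at B3LYP-D3(BJ)/def2-SVP. The saddle point carries an N3-C5 bond order of 0.74 at the transition state and a C1-N3 bond order of 0.53, alongside a C1-C9 bond order of 0.05. The alkyne bond itself shows a C5-C9 bond order of 1.83. Among the charges, the terminal carbon of the alkyne shows C9 with a charge of -0.19 e at the reactant end of the path and C9 with a charge of -0.38 e at the transition state.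

Bond orders can also be read as progress along the way. N3-C5 has covered 58% of the way to its product bond order, and C1-N3 has covered 56% of the way to its product bond order. C1-C9 has covered 4% of the way to its product bond order. Alongside these stands a synchronicity of 0.55 at the transition state. The three forming and breaking bonds have made 39% of their change in bond order on average at the transition state. The blind forecast that the transition state would be late does not hold: this is an early transition state.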